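`CC(C)/[CH:1]=[S+:9]/[O-:6].FC(F)(F)[C:8]#[CH:4]>>CC(C)[C@H:1]1[S:9][O:6][CH:4]=[C:8]1C(F)(F)F`

`Fc1ccc(/[CH:1]=[S+:9]/[O-:6])cc1.FC(F)(F)[C:8]#[CH:4]>>Fc1ccc([C@@H:1]2[S:9][O:6][CH:4]=[C:8]2C(F)(F)F)cc1`

The pair shown is made of two reactions of a single class: from left to right as drawn, a 1,3-dipolar cycloaddition of a sulfine (a thiocarbonyl oxide) to an alkyne each time.

The isopropyl member and the 4-fluorophenyl member have the same alkyne on the left-hand side: its terminal carbon C4 carries a hydrogen, and its internal carbon C8 carries the trifluoromethyl group. Each sulfine beside it has the same chain of three atoms, C1, S9 and O6, with a double bond C1-S9, a positive formal charge on S9 and a negative formal charge on O6. C1 also carries a hydrogen. The right-hand side of each reaction is a single molecule, with a five-membered ring that runs from C1 through S9, O6, C4 and C8 back to C1. This side has two bonds that the left-hand side lacks, C1-C8 and O6-C4. C1-S9 drops to a single bond. The triple bond C8-C4 of the alkyne is a double bond in the ring. The formal charges on S9 and O6 are gone. The one group that is changed is the substituent on C1: an isopropyl group in the isopropyl member, a 4-fluorophenyl group in the 4-fluorophenyl member. On both sides of each reaction this group stands directly on C1, an atom whose bonds change, attached through the central carbon of the isopropyl group or through a ring carbon of the 4-fluorophenyl group. The fluorine atom of the 4-fluorophenyl group stands at the para position of its ring, away from the atoms whose bonds change.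

The same structures, those optimised in the gas phase, are used in both media; a reaction energy is, for both members, the difference between the separate, relaxed molecules of the two sides, left-hand side subtracted from right-hand side; the four reaction energies are electronic energies, computed at B3LYP-D3(BJ)/def2-SVP; lower means further towards the negative; at 1.0 kcal/mol or less apart, two reaction energies are too close to call.

In the gas phase the isopropyl member shows a reaction energy of -75.5 kcal/mol, the 4-fluorophenyl member one of -70.1 kcal/mol; the two differ by 5.4 kcal/mol, with the isopropyl member the lower.

Taken in a conductor-like polarizable continuum model of acetonitrile, the reaction energy is -70.6 kcal/mol in the isopropyl member's case and -66.0 kcal/mol in the 4-fluorophenyl member's: the isopropyl member is lower in reaction energy by 4.6 kcal/mol.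

The difference, the 4-fluorophenyl member's reaction energy less the isopropyl member's, is itself a reaction energy: that of a formal exchange, the 4-fluorophenyl member's reaction run forwards and the isopropyl member's run backwards.

On going from the gas phase to the conductor-like model of acetonitrile the reaction energy of the isopropyl member shifts by +4.9 kcal/mol, the one of the 4-fluorophenyl member by +4.1 kcal/mol; the difference reads +5.4 kcal/mol in the gas phase and +4.6 kcal/mol in the conductor-like model of acetonitrile and so changes by 0.8 kcal/mol.

For this class the count runs over 566 pairs, which draw on 461 reactions: a pair's difference changes by a median of 0.5 kcal/mol, against 4.7 kcal/mol for a reaction energy alone, both as sizes; in eight pairs out of ten the change is 1.0 kcal/mol or less; a lower member is named in the gas phase in 435 pairs; in the conductor-like model of acetonitrile that member stays lower in 411, gives way in 1, and the call is too close in 23; that count includes this pair.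

In the case of one more pair from this class, take the difference in the conductor-like model of acetonitrile to be its value in the gas phase: within 1.0 kcal/mol of that value eight times out of ten; in 411 of the 435 ranked pairs the lower member stays the same; the 0.5 kcal/mol of a difference compares with 4.7 kcal/mol for a reaction energy on its own: at least double; the counts compare one setting with the other and give no verdict on the continuum model.

Held against that rule, this pair's difference changes by 0.8 kcal/mol, within the rule's 1.0 kcal/mol; and the isopropyl member keeps the lower reaction energy from the gas phase to the conductor-like model of acetonitrile.

How often such an estimate holds was counted on some computed cases of the class; for further cases it may hold less often.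

The def2-SVP basis is too small for the bonds of oxidised sulfur. On the same geometries the more reliable ωB97M-V/def2-TZVP gives gas-phase reaction energies of -61.2 kcal/mol for the isopropyl member and -59.5 kcal/mol for the 4-fluorophenyl member. In acetonitrile, by the same solvent shifts as above, they become -56.3 kcal/mol for the isopropyl member and -55.4 kcal/mol for the 4-fluorophenyl member, so there the two reaction energies are too close to rank.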